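Two groups mark the reacting atoms in `C[Si](C)(C)C[C:8]1=[CH:6][C@H:5](C)[O:4]1>>C[Si](C)(C)C[C:8](/[CH:6]=[CH:5]/C)=[O:4]`: a methyl group on C5 and a trimethylsilylmethyl group on C8. The second of these reaches C8 through a methylene carbon, and that methylene carbon carries the silicon atom with its three methyl groups, so the silicon atom stands two bonds from C8. C5 bears one hydrogen beside its methyl group and is the one stereocentre of the reactant. C6 bears one hydrogen. O4 carries no substituent, and both of its bonds lie in the ring. The reactant is a four-membered ring of one oxygen and three carbons, with one carbon-carbon double bond in it. Going around that ring from O4, a single bond leads to C5, a single bond from C5 to C6, a double bond from C6 to C8, and a single bond from C8 back to O4. The product is an open-chain ketone. In it, O4 is the carbonyl oxygen on C8, and C8 stands between the methylene carbon and C6. C6 and C5 are joined by a double bond drawn trans, with the methyl group on C5 and the carbonyl carbon C8 on C6. As drawn, from left to right, this step is a four-electron ring opening of a 2H-oxete. O4-C5 breaks. This is the one connection between atoms that is lost, and no pair of atoms that stood apart in the reactant becomes bonded. O4-C8 rises to a double bond. C6-C5 rises to a double bond. C8-C6 drops to a single bond. C5 is a stereocentre in the reactant and an alkene carbon in the product. The methylene carbon is bonded to C8 in both structures, and the methyl carbon is bonded to C5 in both. The silicon atom keeps the same four neighbours on both sides of the reaction. C8 thus carries the trimethylsilylmethyl group as a ring atom on the left and as the carbonyl carbon on the right.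

How far a bond has come means the share that it has made of its change in Wiberg bond order between the path's two ends; energies are electronic, at B3LYP-D3(BJ)/def2-SVP, in the gas phase, counted from the minimum at the reactant end of the path. 22.2 kcal/mol is the barrier, -28.3 kcal/mol the reaction energy. At the saddle point O4-C5 measures 1.96 Å (bond order 0.52). There the breaking bond has come 45% of its way; in its class, 209 steps computed alike, the median is 48% and eight of ten lie between 45% and 57%: this step lies at the lower edge of that span, within a point of its end. Of these steps the half with a reaction energy of -27.6 kcal/mol or under has its saddle points at a median of 48%, the other half at 50%: 2 points apart, the more downhill half the less far along, but step by step the tie is weak (a correlation of +0.23 between reaction energy and progress; under +0.50): in this class the two halves do not part clearly; this step is of the more downhill half. Taken class by class, 87 classes computed alike: the classes' saddle points lie at a median of 27% in the third with the most downhill median reaction energies (-107.9 kcal/mol to -31.5 kcal/mol), 39% in the middle third, 51% in the third at the uphill end (-9.5 kcal/mol to +39.7 kcal/mol); this step's class, at -27.6 kcal/mol, belongs to the middle third; for related steps textbooks know this direction, the more downhill the earlier the saddle point, as the Hammond postulate. In this step's class the bonds have come within 9 points of the class's median in eight of ten or more of the steps: so much to allow for on a next step of the class.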